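`C[Si](C)(C)[C:8]1=[C:1](Cl)[C:6](=[O:4])[C:2](=[O:9])[O:3]1>>C[Si](C)(C)[C:8]([C:1](Cl)=[C:6]=[O:4])=[O:3].[C-:2]#[O+:9]`

`CC(C)[C:8]1=[C:1](Cl)[C:6](=[O:4])[C:2](=[O:9])[O:3]1>>CC(C)[C:8]([C:1](Cl)=[C:6]=[O:4])=[O:3].[C-:2]#[O+:9]`

One class holds both reactions shown: taken from left to right as drawn, either one is a loss of carbon monoxide from a furan-2,3-dione to an alpha-oxoketene.

The trimethylsilyl member and the isopropyl member share one five-membered ring on the left-hand side: C8, C1, C6, C2 and O3, with a double bond C1-C8, chlorine on C1, O4 doubly bonded to C6 and O9 doubly bonded to C2. On the right-hand side of each stand two molecules: an open chain in which C8 carries O3 and is joined to C1, with C1 bound to chlorine and to C6, and carbon monoxide, made up of C2 and O9. Two bonds are gone, O3-C2 and C2-C6, so the ring no longer exists. No pair of atoms unconnected on the left-hand side is joined on the right-hand side. The drawn order changes elsewhere: O3-C8 rises to a double bond, C6-C1 rises to a double bond, C2-O9 rises to a triple bond, and C1-C8 drops to a single bond. The one changed group is the substituent on C8: trimethylsilyl, bound through silicon, in the trimethylsilyl member, and isopropyl, bound through its central carbon, in the isopropyl member. On both sides it sits directly on C8, an atom whose bonds change.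

For both members the reaction energy is taken between the separate, relaxed molecules of the two sides, right-hand side less left-hand side; two reaction energies within 1.0 kcal/mol of each other are too close to call; otherwise the more negative one is named as the lower; neither kind of energy has structures of its own: structures and harmonic frequencies are those of B3LYP-D3(BJ)/def2-SVP; what is compared throughout is the reaction energy at B3LYP-D3(BJ)/def2-SVP in the gas phase; each free energy is that of ideal gases at 1 atm and 298.15 K; where one molecule becomes two, vibration is traded for the free motion of a further molecule, and the entropy so gained puts the reaction energy in free energy below the electronic one. The trimethylsilyl member has a reaction energy of 29.2 kcal/mol in electronic energy, the isopropyl member one of 25.3 kcal/mol; the isopropyl member's reaction energy is the lower of the two, by 3.9 kcal/mol. In free energy the reaction energy of the trimethylsilyl member is 13.4 kcal/mol and that of the isopropyl member 10.2 kcal/mol; the two differ by 3.2 kcal/mol, with the isopropyl member the lower. On paper, the isopropyl member's reaction forwards and the trimethylsilyl member's backwards add up to an exchange, whose energy is the isopropyl member's reaction energy less the trimethylsilyl member's. The step from electronic energy to free energy changes the reaction energy of the trimethylsilyl member by -15.8 kcal/mol and that of the isopropyl member by -15.1 kcal/mol; that takes the difference from -3.9 kcal/mol to -3.2 kcal/mol: a change of 0.7 kcal/mol. Within the class (341 counted pairs from 235 reactions), the median sizes are 15.7 kcal/mol for the shift of a reaction energy and 0.3 kcal/mol for the change of a difference; in eight pairs out of ten the change stays at 0.6 kcal/mol or less; for the 196 pairs that can be ranked in electronic energy, the ranking in free energy is the same in 188, reversed in none and too close to call in 8; that count includes this pair. For a pair of the class that was not counted, take the difference as it stands in electronic energy and use that value in free energy: eight pairs out of ten stay within 0.6 kcal/mol; the ranking is kept in 188 of 196 ranked pairs; single reaction energies are shifted at least twice as much, 15.7 kcal/mol against 0.3 kcal/mol in the median; what is measured is the change of the kind of energy, not the error of the harmonic treatment. The rule, applied to this pair, misses by 0.7 kcal/mol, outside the 0.6 kcal/mol allowed; and the isopropyl member keeps the lower reaction energy from electronic energy to free energy.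

How often such an estimate holds was counted on some computed cases of the class; for further cases it may hold less often.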